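The reactant `O=C1C[C@H:7]2[O:2][C@@H:3]12` is a ketone whose four-membered carbon ring carries a fused three-membered epoxide ring. Its two epoxide carbons are C3 and C7, bonded to each other and to O2. C3 stands next to the carbonyl carbon and bears H3; C7 stands next to the ring methylene group and bears one hydrogen of its own. The product `[O-]C1=C=[O+]CC1` has a single five-membered ring, with a negative formal charge on the oxygen outside the ring and a positive formal charge on the oxygen inside it. With its labels, the reaction is `O=C1C[C@H:7]2[O:2][C@@H:3]12>>[O-]C1=[C:3]=[O+:2][CH2:7]C1`. On the right-hand side O2 is still bonded to C7, C3 carries no hydrogen, and C7 carries two. C3-H3 and C7-C3 break, and C7-H3 forms: H3 passes from C3 to C7. O2-C3 is drawn as a double bond on the product side and gains double-bond character, and C3 is also drawn with a double bond to the former carbonyl carbon, whose bond to the oxygen outside the ring drops to a single bond in the drawing.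

Three questions are open. How high is the barrier on this path? Where along the path does the transition state lie? And do the changing bonds move together or one after the other?

Energies are given in electronic energy at B3LYP-D3(BJ)/def2-SVP in the gas phase, unless something else is named, and a barrier is counted from the minimum at the reactant end of the path. The bond orders are of Wiberg's kind, in the IAO basis. The atoms to watch are the two carbons C3 and C7 and the hydrogen H3 that passes between them, and each of the three bonds among them is followed by its distance and its bond order. Here H3 is bonded in part to both carbons: at 50% of the stretch of the path in which the bonds change the electronic energy at B3LYP-D3(BJ)/def2-SVP in the gas phase is 67.4 kcal/mol above the minimum at the reactant end of the path, with C7-H3 at 1.27 Å (bond order 0.50), C3-H3 at 1.43 Å (0.37), C7-C3 at 1.80 Å (0.50).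

The next thing to locate is the saddle point itself. The transition state comes at 53% of the stretch of the path in which the bonds change, and judged by how far the bond changes have come, the transition state is central. The calculation assigns this saddle point a barrier of 67.5 kcal/mol in electronic energy above the minimum at the reactant end of the path at B3LYP-D3(BJ)/def2-SVP in the gas phase, alongside a barrier of 64.9 kcal/mol in electronic energy above the minimum at the reactant end of the path at ωB97M-V/def2-TZVP//B3LYP-D3(BJ)/def2-SVP in the gas phase.

The sequence of the three bonds comes next, each bond with its own mark on the stretch. C3-H3 reaches half of its change at 44% of the stretch of the path in which the bonds change, C7-C3 reaches half of its change at 48% of that stretch, and C7-H3 reaches half of its change at 49% of that stretch. As for the form of the profile, the path runs in one stage.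

Past the saddle point the same three bonds come into view again: at 76% of the stretch of the path in which the bonds change the electronic energy at B3LYP-D3(BJ)/def2-SVP in the gas phase is 63.5 kcal/mol above the minimum at the reactant end of the path, with C7-H3 at 1.14 Å (bond order 0.78), C3-H3 at 1.75 Å (0.11), C7-C3 at 1.88 Å (0.27). At 76% of that stretch the path is not yet at its end: the energy there lies 48.5 kcal/mol above the minimum at the product end of the path. The step as a whole has a reaction energy in electronic energy between the minima at the two ends of the path at B3LYP-D3(BJ)/def2-SVP in the gas phase that comes to 15.0 kcal/mol.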